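How far along its path does the saddle point of this step lie, and where does that stand among steps of its kind: `CC(C)(C)[N+:2](=[CH2:7])[O-:6].C[C:9]#[CH:1]>>CC(C)(C)[N:2]1[CH2:7][C:9](C)=[CH:1][O:6]1`?

Two new bonds have to be made, C7-C9 and O6-C1, and each joins one molecule to the other. Let us read them off the structures. On the left stand `CC(C)(C)[N+:2](=[CH2:7])[O-:6]` and `C[C:9]#[CH:1]`, on the right `CC(C)(C)[N:2]1[CH2:7][C:9](C)=[CH:1][O:6]1`. As drawn, from left to right, this step is a 1,3-dipolar cycloaddition of a nitrone to an alkyne.

Take the atoms in turn. In the nitrone, N2 carries a positive formal charge and has three neighbours: O6, C7 and the central carbon of a tert-butyl group. O6 is bonded only to N2 and carries the negative formal charge. C7 is a methylene end: it has two hydrogens, and its one other neighbour is N2, joined to it by a double bond. So O6, N2 and C7 make a chain of three atoms, and its two ends are the atoms that take up the new bonds. The alkyne is propyne. C9 and C1 are joined by a triple bond; C9 carries a methyl group, and C1 carries one hydrogen.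

Now the changes. C7 bonds to C9, the carbon with the methyl group, and O6 bonds to C1, the carbon with the hydrogen. C7-N2 drops to a single bond. C9-C1 drops to a double bond. N2-O6 is drawn as a single bond on both sides of the arrow. As drawn, the product carries no formal charges.

The product has a ring of five atoms: N2, C7, C9, C1 and O6, in that order around it. The tert-butyl group stays on N2 and the methyl group stays on C9. C7 is now a ring methylene between N2 and C9, and C1 keeps its hydrogen and is bonded to O6.

Between these two ends lies the saddle point, where the reacting atoms form a ring of five atoms. How far have C7-C9 and O6-C1 come at that point, and how do the two ends compare in energy?

At B3LYP-D3(BJ)/def2-SVP in the gas phase: electronic energies, counted from the complex of the two partners; a bond's progress is the share made of its change in Wiberg bond order between the path's two ends. 18.4 kcal/mol is the barrier, -39.9 kcal/mol the reaction energy. The saddle point in numbers: C7-C9 2.16 Å (bond order 0.36) and O6-C1 2.10 Å (bond order 0.33). 33%: so far, on the mean, the two forming bonds have come at the saddle point; over 223 steps of the class, computed alike, the median is 31%, and the middle eight tenths run from 28% to 33%: this step lies at the upper edge of that span, within a point of its end. Of these steps the half with a reaction energy of -43.3 kcal/mol or under has its saddle points at a median of 29%, the other half at 32%: in this class the bonds have come less far at the saddle points of the more downhill steps; this step is of the less downhill half. Three classes computed alike, in the order of their median reaction energies, each with that median and with the median of how far the bonds have come at its saddle points: this step's own class, 223 steps: -43.3 kcal/mol, 31%; 37 steps of the kind a transfer of two hydrogens from formic acid to an imine, drawn as one step: -17.3 kcal/mol, 50%; 90 steps of the kind a retro-Diels-Alder loss of an alkyne from a 7-oxanorbornadiene to a furan: +11.2 kcal/mol, 60%. A next step of this step's class has 3 points to allow for around the class's median: eight of ten or more of its steps keep within that; less far the more downhill that next step is.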